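Notes to self on the ring closure `O/[CH:8]=[C:3](/O)[CH:6]=[CH2:5]>>O[CH:8]1[CH2:5][CH:6]=[C:3]1O`. What the forecaster could see: the two drawn structures, the list of bonds that change, the level, the medium and the questions asked. What it could not see: any energy, any length, any bond order from the calculation.

What the drawing says, for anyone. The reactant `[CH2:5]=[CH:6]/[C:3](O)=[CH:8]\O` is an open chain of four carbons, C8, C3, C6 and C5, with a hydroxyl group on C8 and another on C3. C5 is a methylene end. C8-C5 forms, and that puts the four carbons into a ring of four atoms in `O[C:3]1=[CH:6][CH2:5][CH:8]1O`. C3-C8 drops to a single bond. C3-C6 rises to a double bond. C6-C5 drops to a single bond. No bond breaks.

Now the forecast. The forecaster reasoned that the price of the closure would be lost conjugation plus the burden of a small ring. It thought that the hydroxyl group on C8 would give the twisted transition state no great help. It thought that the hydroxyl group on C3 would stay conjugated in the product, so that it should neither help nor hurt. The forecaster concluded that the barrier should sit near that of the unsubstituted closure, since the ring's burden was expected to be only partly paid at the top. The forecaster assumed that the product would lie above the reactant, so the transition state should look like the ring. On C8-C5 it therefore expected a late transition state with a short contact and twisted, pyramidalised ends.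

Then the calculation, geometry first. As for the course, the path has a single stage. The saddle point has a single imaginary frequency of 638i cm-1. The calculation gives a C8-C5 distance of 2.23 Å at the transition state, and for the finished ring a C8-C5 distance of 1.57 Å at the product end of the path.

A convention for the next numbers: by bond order is meant the Wiberg bond order in the IAO basis, by charge the IAO charge, at B3LYP-D3(BJ)/def2-SVP. At the saddle point the calculation gives a C8-C5 bond order of 0.54 at the transition state and a C3-C8 bond order of 1.24. Beside these stand a C3-C6 bond order of 1.50 and a C6-C5 bond order of 1.35. On the new bond, C8-C5 has made 52% of its change in bond order. For the charges the calculation gives 0.00 e on C8 at the reactant end of the path and -0.32 e on C5. At the top it gives 0.04 e on C8 at the transition state and -0.29 e on C5.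

Now energies, and their convention: the level is ωB97M-V/def2-TZVP//B3LYP-D3(BJ)/def2-SVP in the gas phase and the energies are given in electronic energy, unless something else is named; a barrier is counted from the minimum at the reactant end of the path. According to the calculation, on this one geometry the barrier in electronic energy above the minimum at the reactant end of the path in the gas phase comes to 47.6 kcal/mol at B3LYP-D3(BJ)/def2-SVP, 49.2 kcal/mol at M06-2X/def2-TZVP and 47.8 kcal/mol at ωB97M-V/def2-TZVP. Across the step the calculation gives a reaction energy of 2.1 kcal/mol in electronic energy between the minima at the two ends of the path at ωB97M-V/def2-TZVP//B3LYP-D3(BJ)/def2-SVP in the gas phase.

Verdicts, item by item. On the length: the blind forecast of 2.15 Å for C8-C5 at the transition state came out 0.08 Å too short, which counts as a hit. On the position along the path: the blind forecast that the transition state would be late does not hold: this is a central transition state. On the height: the blind forecast of 38.0 kcal/mol for the barrier in electronic energy above the minimum at the reactant end of the path at ωB97M-V/def2-TZVP//B3LYP-D3(BJ)/def2-SVP in the gas phase came out 9.8 kcal/mol too low.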